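`COC(=O)[CH:7]=[N+:8]=[N-:2].CS[CH:3]=[CH2:5]`

Let us draw the ring of five reacting atoms at the saddle point: C7, N8, N2, C3 and C5. Three of them come from `COC(=O)[CH:7]=[N+:8]=[N-:2]`, where C7 carries the ester group and N2 is the terminal nitrogen with the formal negative charge. The other two come from `CS[CH:3]=[CH2:5]`, where C3 bears the methylthio group and C5 is the methylene end. C7-C5 forms and N2-C3 forms, and we arrive at `COC(=O)[C@H:7]1[N:8]=[N:2][C@H:3](SC)[CH2:5]1`. As drawn, C7-N8 drops to a single bond, and C5-C3 drops to a single bond as well. The sulfur-bearing carbon ends up next to nitrogen, and the methylene carbon ends up next to the carbon with the ester group.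

Now we need an energy, and here we have to be careful about what we write on the board. How high is the climb to this saddle point, and how does the number depend on the level we name beside it? The convention comes before any number: energies are given in electronic energy at B3LYP-D3(BJ)/def2-SVP in the gas phase, unless something else is named, and a barrier is counted from the separated molecules. The saddle point and the minima on both sides were optimised there, and every other level is a single point on those structures. At the geometry's own level we have a barrier of 14.8 kcal/mol in electronic energy above the separated molecules at B3LYP-D3(BJ)/def2-SVP in the gas phase, and the product side comes with a reaction energy of -27.5 kcal/mol in electronic energy between the separate, relaxed molecules of the two sides at B3LYP-D3(BJ)/def2-SVP in the gas phase.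

What does the dispersion term do here? Leaving it out, we get a barrier of 22.1 kcal/mol in electronic energy above the separated molecules at B3LYP/def2-SVP//B3LYP-D3(BJ)/def2-SVP in the gas phase. Put as a difference, at B3LYP-D3(BJ)/def2-SVP, in electronic energy, the D3(BJ) dispersion term lowers the barrier, counted from the separated molecules, by 7.3 kcal/mol.

Next we keep the basis set and change the functional, which gives a barrier of 14.0 kcal/mol in electronic energy above the separated molecules at PBE0-D3(BJ)/def2-SVP//B3LYP-D3(BJ)/def2-SVP in the gas phase. Against our starting level, going from B3LYP-D3(BJ)/def2-SVP to PBE0-D3(BJ)/def2-SVP//B3LYP-D3(BJ)/def2-SVP, in electronic energy in the gas phase, moves the barrier, counted from the separated molecules, by 0.8 kcal/mol, which counts as about the same. The reaction energy has its own entry: the calculation finds a reaction energy of -35.2 kcal/mol in electronic energy between the separate, relaxed molecules of the two sides at PBE0-D3(BJ)/def2-SVP//B3LYP-D3(BJ)/def2-SVP in the gas phase.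

Then come the two remaining levels. For one of them we write down a barrier of 20.6 kcal/mol in electronic energy above the separated molecules at M06-2X/def2-TZVP//B3LYP-D3(BJ)/def2-SVP in the gas phase. In the calculation, going from B3LYP-D3(BJ)/def2-SVP to M06-2X/def2-TZVP//B3LYP-D3(BJ)/def2-SVP, in electronic energy in the gas phase, raises the barrier, counted from the separated molecules, by 5.8 kcal/mol. For the other, going from B3LYP-D3(BJ)/def2-SVP to ωB97X-D/def2-TZVP//B3LYP-D3(BJ)/def2-SVP, in electronic energy in the gas phase, raises the barrier, counted from the separated molecules, by 6.3 kcal/mol.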